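The azomethine ylide `C/[N+:8]([CH2-:2])=[CH:6]/C#N` bears a cyano group on C6 and a methyl group on N8. N8 holds the formal positive charge, and C2 is a methylene end with the formal negative charge. The alkene `C[Se][CH:1]=[CH2:3]` bears a methylseleno group on C1, and C3 is its methylene end. The other side of the arrow is `C[Se][C@H:1]1[C@@H:6](C#N)[N:8](C)[CH2:2][CH2:3]1`. The step drawn here, read from left to right, is a 1,3-dipolar cycloaddition of an azomethine ylide to an alkene.

Which bonds are new on the product side? C6-C1 forms, joining the carbon with the cyano group to the carbon with the methylseleno group. C2-C3 forms, joining the two methylene ends. The product holds a five-membered ring of four carbons and one nitrogen.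

Which bonds are gone? The drawing shows no pair of atoms parted. The C1-C3 double bond drops to a single bond, and the carbon-nitrogen double bond of the ylide is a single bond in the product.

What marks the reacting atoms in the product? C1 and C6 are stereocentres as drawn, each with one hydrogen. N8 has no formal charge in the product, and neither has C2.

Reaction energies are differences between the separate, relaxed molecules of the two sides; the energies are electronic, in the gas phase; both levels are run on one set of geometries, from B3LYP-D3(BJ)/def2-SVP.

From B3LYP-D3(BJ)/def2-SVP to B3LYP-D3(BJ)/def2-TZVP this step's reaction energy goes from -55.8 kcal/mol to -49.5 kcal/mol, a shift of +6.3 kcal/mol.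

In this class, with 449 steps counted, the median shift is +6.7 kcal/mol and eight of ten fall between +5.9 kcal/mol and +8.0 kcal/mol; this step is among those counted and lies inside that span.

As to a further step of the class, its reaction energy at B3LYP-D3(BJ)/def2-SVP plus 6.7 kcal/mol stands for the one at B3LYP-D3(BJ)/def2-TZVP; 1.3 kcal/mol is the margin (how far that span reaches from its median); it is the shift's spread that the margin measures: how near either level comes to the true value is another matter.

Worked on this step, -55.8 kcal/mol plus 6.7 kcal/mol makes -49.1 kcal/mol; at B3LYP-D3(BJ)/def2-TZVP the calculation gives -49.5 kcal/mol; the difference, 0.4 kcal/mol, is inside the margin. For steps of this kind the more reliable ωB97M-V/def2-TZVP puts the reaction energy about 14 kcal/mol lower than B3LYP-D3(BJ)/def2-TZVP does, which would make it about -64 kcal/mol for this step.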